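Let me begin with the ring of atoms in which the bonds change, and for that I need the reaction in front of me: `CC[C:6]#[N+:3][O-:7].CCO[C:9]#[CH:2]>>CCO[c:9]1[c:6](CC)[n:3][o:7][cH:2]1`. At the transition state the reacting atoms form a ring of five: C6, N3, O7, C2 and C9. The step drawn here, read from left to right, is a 1,3-dipolar cycloaddition of a nitrile oxide to an alkyne.

I read the left side. C6 carries the ethyl group. C9 carries the ethoxy group. C2 carries a hydrogen. N3 has the formal plus charge and O7 the formal minus charge. Now the right side. Two bonds form: C6-C9 and O7-C2. C6-N3 and C9-C2 are drawn as triple bonds on the left. On the right both are bonds of the product ring.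

That settles the atoms. Three questions stay open. How high is the barrier at this one saddle point? What does the reaction energy come to? How far apart are the numbers from one level to another?

I fix the structures next. The saddle point and the minima on both sides were optimised at B3LYP-D3(BJ)/def2-SVP. Every other level here is a single point on those geometries. Unless something else is named, an energy here is an electronic energy at B3LYP-D3(BJ)/def2-SVP in the gas phase and a barrier is counted from the separated molecules. I start from a 10.4 kcal/mol barrier in electronic energy above the separated molecules at B3LYP-D3(BJ)/def2-SVP in the gas phase. The two sides of the reaction are separated by a -83.6 kcal/mol reaction energy in electronic energy between the separate, relaxed molecules of the two sides at B3LYP-D3(BJ)/def2-SVP in the gas phase. I write both down as my reference and go on, one level at a time.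

I take the next name now, as it shares a stem with the name for the geometries. This single point gives a 16.2 kcal/mol barrier in electronic energy above the separated molecules at B3LYP/def2-SVP//B3LYP-D3(BJ)/def2-SVP in the gas phase. For the whole step I note a -77.6 kcal/mol reaction energy in electronic energy between the separate, relaxed molecules of the two sides at B3LYP/def2-SVP//B3LYP-D3(BJ)/def2-SVP in the gas phase. From B3LYP-D3(BJ)/def2-SVP to B3LYP/def2-SVP//B3LYP-D3(BJ)/def2-SVP the barrier, counted from the separated molecules, rises by 5.8 kcal/mol; both barriers are in electronic energy in the gas phase.

Another name, same basis set. On to the barrier, and I note a 10.8 kcal/mol barrier in electronic energy above the separated molecules at PBE0-D3(BJ)/def2-SVP//B3LYP-D3(BJ)/def2-SVP in the gas phase. The step as a whole comes to a -90.8 kcal/mol reaction energy in electronic energy between the separate, relaxed molecules of the two sides at PBE0-D3(BJ)/def2-SVP//B3LYP-D3(BJ)/def2-SVP in the gas phase. From B3LYP-D3(BJ)/def2-SVP to PBE0-D3(BJ)/def2-SVP//B3LYP-D3(BJ)/def2-SVP the barrier, counted from the separated molecules, moves by 0.4 kcal/mol: the two values count as about the same; both barriers are in electronic energy in the gas phase.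

One more name with that basis set comes next. Here I get a 14.3 kcal/mol barrier in electronic energy above the separated molecules at ωB97X-D/def2-SVP//B3LYP-D3(BJ)/def2-SVP in the gas phase. The step as a whole stands at a -89.0 kcal/mol reaction energy in electronic energy between the separate, relaxed molecules of the two sides at ωB97X-D/def2-SVP//B3LYP-D3(BJ)/def2-SVP in the gas phase. From B3LYP-D3(BJ)/def2-SVP to ωB97X-D/def2-SVP//B3LYP-D3(BJ)/def2-SVP the barrier, counted from the separated molecules, rises by 3.9 kcal/mol; both barriers are in electronic energy in the gas phase.

The last name has a basis set of its own. The saddle point there comes with a 14.0 kcal/mol barrier in electronic energy above the separated molecules at M06-2X/6-31G(d)//B3LYP-D3(BJ)/def2-SVP in the gas phase. I close the list with a -90.1 kcal/mol reaction energy in electronic energy between the separate, relaxed molecules of the two sides at M06-2X/6-31G(d)//B3LYP-D3(BJ)/def2-SVP in the gas phase. From B3LYP-D3(BJ)/def2-SVP to M06-2X/6-31G(d)//B3LYP-D3(BJ)/def2-SVP the barrier, counted from the separated molecules, rises by 3.6 kcal/mol; both barriers are in electronic energy in the gas phase.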